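Begin with me at the reactant end of the path, where no bond has started to change and the two partners stand as drawn: `[CH2:9]=[NH+:4][CH2-:7].FC(F)[C:5]1=[CH:1]CCCC1>>FC(F)[C@@:5]12CCCC[C@@H:1]1[CH2:7][NH:4][CH2:9]2`.

Take the left side atom by atom. You have `[CH2:9]=[NH+:4][CH2-:7]`, a chain of three heavy atoms: C9 is a methylene end doubly bonded to N4, N4 carries a hydrogen and the positive charge, and C7 is the second methylene end, with the negative charge. Beside it stands `FC(F)[C:5]1=[CH:1]CCCC1`, a six-membered ring with one double bond, which joins C5 to C1. C5 bears the difluoromethyl group and C1 bears one hydrogen.

Now read the right side, `FC(F)[C@@:5]12CCCC[C@@H:1]1[CH2:7][NH:4][CH2:9]2`. C9-C5 forms and C7-C1 forms, so two bonds form. With them a new five-membered ring closes through C9, N4, C7, C1 and C5, and it shares C5 and C1 with the six-membered ring. C5-C1 drops to a single bond, and C9-N4 drops to a single bond. Both formal charges are gone on the right, and N4 keeps its hydrogen. In that drawing C5 and C1 are both stereocentres, with C5 holding the difluoromethyl group and C1 one hydrogen.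

The step drawn here, read from left to right, is a 1,3-dipolar cycloaddition of an azomethine ylide to an alkene. The ring that holds the reacting double bond sits under the dipole's middle atom, and the group on that ring's reacting carbon points away from that atom.

Two conventions come next, and then the path. Unless something else is named, an energy here is an electronic energy at B3LYP-D3(BJ)/def2-SVP in the gas phase and a barrier is counted from the complex of the two partners. The bond orders are of Wiberg's kind, in the IAO basis and the charges are IAO charges.

Put your eye on the atom pairs C9 and C5, and C7 and C1, the ends of the two bonds that form. Once 2% of the stretch of the path in which the bonds change lies behind, the electronic energy at B3LYP-D3(BJ)/def2-SVP in the gas phase has come to 3.4 kcal/mol above the complex of the two partners; C9-C5 measures 2.88 Å (bond order 0.06), C7-C1 measures 2.85 Å (0.07).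

Where does the transition state lie? The transition state is reached at 36% of the stretch of the path in which the bonds change.

How high does it stand? The calculation gives a 7.1 kcal/mol barrier above the complex of the two partners, in electronic energy at B3LYP-D3(BJ)/def2-SVP in the gas phase. Beside it stands an 8.1 kcal/mol barrier above the complex of the two partners, in electronic energy at ωB97M-V/def2-TZVP//B3LYP-D3(BJ)/def2-SVP in the gas phase.

Is that early or late? Early or late is judged here by the bond orders: on average the two forming bonds have come 26% of their way at the transition state (early under 40%, late over 60%), which makes it early; the place on the way, in per cent of the stretch, is a second measure. Along the path the bonds change in one stage.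

Now go to the other side of the transition state and look again at C9-C5 and C7-C1. Once 76% of the stretch of the path in which the bonds change lies behind, the electronic energy at B3LYP-D3(BJ)/def2-SVP in the gas phase has come to 18.5 kcal/mol below the complex of the two partners; C9-C5 measures 1.98 Å (bond order 0.76), C7-C1 measures 1.90 Å (0.82).

At 76% of that stretch the path is not yet at its end: the energy there lies 39.4 kcal/mol above the minimum at the product end of the path. The step as drawn comes out with a -57.9 kcal/mol reaction energy between the minima at the two ends of the path, in electronic energy at B3LYP-D3(BJ)/def2-SVP in the gas phase. For steps of this kind the more reliable ωB97M-V/def2-TZVP puts the reaction energy about 9 kcal/mol lower than B3LYP-D3(BJ)/def2-SVP does, which would make it about -67 kcal/mol for this step.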